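`C[C:2](C)=[C:1](N)[N:6]=[C:3](N)N`

Which bonds have to be made and broken among C1, C2, C3 and N6 in `C[C:2](C)=[C:1](N)[N:6]=[C:3](N)N>>C[C:2]1(C)[C:3](N)(N)[N:6]=[C:1]1N`? The class of this step gathers steps that start from one molecule, drawn from a public data set and recomputed alike, in each of which, as here, a carbon-carbon bond forms, a carbon-nitrogen single bond becomes a double bond, a carbon-carbon double bond becomes a single bond and a carbon-nitrogen double bond becomes a single bond. Membership goes by the changing bonds and by which of them share an atom, not by what else the molecule bears; the largest member has 10 non-hydrogen atoms.

What are you looking at on the left? You have a neutral open chain whose backbone runs C2, C1, N6, C3, with a double bond at each end of it: C1-C2 and C3-N6. What sits on those atoms? C2 carries two methyl groups and C1 carries one amino group. N6 carries nothing beyond its links to C1 and C3, and C3 carries two amino groups.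

Now take the bonds one at a time. The two ends of the backbone, C2 and C3, share no bond in the reactant, and you join them: C3-C2 forms. C1-C2 drops to a single bond. C1-N6 rises to a double bond. C3-N6 drops to a single bond.

What is new on the right? The product is a four-membered ring of three carbons and one nitrogen. Its C2 has four bonds to carbon, two of them to the methyl groups. Its C3 holds both amino groups on a saturated centre, and its C1 holds the amino group and the double bond to N6.

Geometries from B3LYP-D3(BJ)/def2-SVP; on them electronic energies in the gas phase, barriers from the minimum at the reactant end of the path. From B3LYP/def2-SVP to B3LYP-D3(BJ)/def2-SVP this step's barrier goes from 41.5 kcal/mol to 40.8 kcal/mol: by -0.7 kcal/mol. Among the 289 steps of its class computed alike the median move is -0.3 kcal/mol; between -0.8 kcal/mol and +0.1 kcal/mol lie eight of ten: this step lies inside that span. In the median the class hardly moves, by -0.3 kcal/mol: what matters is the allowance; what carries over to a next step computed alike is the barrier at B3LYP/def2-SVP plus the class's median, with an allowance of 0.5 kcal/mol, as an estimate of the barrier at B3LYP-D3(BJ)/def2-SVP: in the class itself that held for eight of ten or more of the steps. 0.7 kcal/mol is this step's miss with nothing added, 0.4 kcal/mol its miss with the median added (41.5 kcal/mol gives 41.2 kcal/mol, against 40.8 kcal/mol at B3LYP-D3(BJ)/def2-SVP); the second is within the allowance. This step is itself among the 289 steps counted.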